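`Fc1ccccc1[C:7]#[N+:6][S-:1].Cl[C:2]#[CH:5]>>Fc1ccccc1-[c:7]1[n:6][s:1][c:2](Cl)[cH:5]1`

`Fc1ccccc1[C:7]#[N+:6][S-:1].COC[C:2]#[CH:5]>>COC[c:2]1[s:1][n:6][c:7](-c2ccccc2F)[cH:5]1`

Taken from left to right as drawn, the one reaction is a 1,3-dipolar cycloaddition of a nitrile sulfide to an alkyne and so is the other.

Both reactions start from one and the same nitrile sulfide: a benzene ring with a fluorine next to its link to C7, then C7 triple-bonded to N6, and N6 bonded to S1. The drawing puts a formal plus charge on N6 and a formal minus charge on S1. Both partners are terminal alkynes, with a hydrogen on C5 and a triple bond from C5 to C2.

The two members part at C2. In the chloro member, C2 carries a chlorine atom. In the methoxymethyl member, C2 carries a methoxymethyl group, attached through its methylene carbon, with the oxygen and then the methyl carbon beyond it.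

On the right-hand side, each member is a single molecule built on a five-membered ring of S1, N6, C7, C5 and C2. Two new bonds close that ring in both members: C7-C5 and S1-C2. No link between the labelled atoms is lost outright. C7-N6 and C5-C2 are drawn as triple bonds on the left and as ring bonds on the right, and the two formal charges are gone.

On both sides, the changed group sits directly on C2, an atom whose bonds change. On the right, C2 lies between S1 and C5, so the group is bonded to a ring atom of the new S1-C2 bond and stands next to C5 of the new C7-C5 bond.

A difference of 1.0 kcal/mol or less is too close to call; above that, the lower reaction energy is the more negative or less positive one; one definition serves both members: right-hand side less left-hand side, taken between the separate, relaxed molecules of the two sides; neither the kind of energy nor the level changes: each number is an electronic reaction energy at B3LYP-D3(BJ)/def2-SVP; reactants and products keep their gas-phase structures, and the solvent model is applied to these in a single-point calculation.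

The chloro member's reaction energy in the gas phase amounts to -85.2 kcal/mol, the methoxymethyl member's to -83.3 kcal/mol; the chloro member's reaction energy is the lower of the two, by 1.9 kcal/mol.

In a conductor-like polarizable continuum model of acetonitrile, -81.0 kcal/mol is computed as the reaction energy of the chloro member, -79.1 kcal/mol as that of the methoxymethyl member: a difference of 1.9 kcal/mol, and the chloro member lies lower.

Subtracting the chloro member's reaction energy from the methoxymethyl member's gives the energy of a formal exchange: the methoxymethyl member's reaction forwards, the chloro member's backwards.

Between the gas phase and the conductor-like model of acetonitrile the shifts in reaction energy are +4.2 kcal/mol for the chloro member, +4.2 kcal/mol for the methoxymethyl member: the difference stays at +1.9 kcal/mol, the same to the tenth.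

For this class the count runs over 363 pairs, which draw on 281 reactions: the median sizes are 3.5 kcal/mol for the shift of a reaction energy and 0.4 kcal/mol for the change of a difference; in eight pairs out of ten the change stays at 1.0 kcal/mol or less; 186 pairs can be ranked in the gas phase, and in the conductor-like model of acetonitrile the ranking is unchanged in 168, reversed in 6 and lost, as too close, in 12; this pair is part of that count.

Looking ahead to the next pair of this class, estimate the difference in the conductor-like model of acetonitrile by the one in the gas phase; eight times out of ten the two lie within 1.0 kcal/mol; the lower member stays the lower in 168 of 186 pairs that can be ranked; one reaction energy alone shifts by 3.5 kcal/mol in the median, at least double the 0.4 kcal/mol of a difference; the 1.0 kcal/mol reflects how the differences scatter, not how accurate the continuum model is.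

In this pair the difference is the same to the tenth at both settings, within the rule's 1.0 kcal/mol; the chloro member stays the lower member, in the gas phase and in the conductor-like model of acetonitrile.

How often such an estimate holds was counted on some computed cases of the class; for further cases it may hold less often.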